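`Clc1ccc([C:9]#[N+:4][S-:7])cc1.CC(C)(C)[C:8]#[CH:2]>>CC(C)(C)[c:8]1[c:9](-c2ccc(Cl)cc2)[n:4][s:7][cH:2]1`

`C[C:9]#[N+:4][S-:7].CC(C)(C)[C:8]#[CH:2]>>CC(C)(C)[c:8]1[c:9](C)[n:4][s:7][cH:2]1`

Read from left to right, both reactions drawn here are of one class: each is a 1,3-dipolar cycloaddition of a nitrile sulfide to an alkyne.

The 4-chlorophenyl member and the methyl member share one alkyne partner, a terminal alkyne in which C8 carries a tert-butyl group and C2 carries a hydrogen atom. They also share the three-atom chain of the nitrile sulfide: C9 is triply bonded to N4, N4 bears the formal positive charge and is singly bonded to S7, and S7 bears the formal negative charge. In each reaction two new bonds form: C9-C8 joins the nitrile carbon to the alkyne carbon that holds the tert-butyl group, and S7-C2 joins sulfur to the terminal alkyne carbon. No bond breaks as drawn; the triple bonds C9-N4 and C8-C2 each become a bond of the new ring. The one group that differs stands on C9: a 4-chlorophenyl group in the 4-chlorophenyl member and a methyl group in the methyl member. C9 is itself a reacting atom, so the varied group sits directly on an atom that takes up a new bond. In the 4-chlorophenyl group, the chlorine atom stands para to the ring carbon bonded to C9. Each product is an isothiazole, a five-membered ring in which sulfur and nitrogen are bonded to each other. Around that ring the atoms run C2, S7, N4, C9, C8, with the hydrogen atom on C2, the varied group on C9 and the tert-butyl group on C8.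

One set of geometries, from B3LYP-D3(BJ)/def2-SVP, serves both levels; the two barriers have the same kind of zero: the separated molecules; no lower barrier is named where the two lie within 1.0 kcal/mol; the numbers compared are electronic energies in the gas phase. At B3LYP/def2-SVP the calculation gives 22.4 kcal/mol for the 4-chlorophenyl member and 20.1 kcal/mol for the methyl member; the methyl member's is the lower by 2.3 kcal/mol. For the 4-chlorophenyl member the barrier at B3LYP-D3(BJ)/def2-SVP is 12.3 kcal/mol, for the methyl member it is 12.2 kcal/mol: 0.1 kcal/mol apart, and so too close to call. Set against B3LYP/def2-SVP, B3LYP-D3(BJ)/def2-SVP moves the 4-chlorophenyl member's barrier by -10.1 kcal/mol and the methyl member's by -7.9 kcal/mol; the methyl member's barrier less the 4-chlorophenyl member's makes a gap of -2.3 kcal/mol before the change and of -0.1 kcal/mol after, a move of 2.2 kcal/mol. Taking the counted pairs of the class together, 312 pairs of 247 reactions, the same change of level moves a barrier by 7.7 kcal/mol in the median and a pair's gap by 0.3 kcal/mol, sizes without sign; eight of ten gaps move by 0.8 kcal/mol or less; where the gap is called at B3LYP/def2-SVP, in 111 pairs, the order holds at B3LYP-D3(BJ)/def2-SVP in 79, turns in 5 and is too close to call in 27; the count takes in this pair too. As for a further pair of this class, the gap at B3LYP/def2-SVP carries over to B3LYP-D3(BJ)/def2-SVP as it is, within 0.8 kcal/mol in eight cases of ten; against a gap's 0.3 kcal/mol, a barrier's own median move is 7.7 kcal/mol: twice as much or more; the 0.8 kcal/mol comes from the spread of the gaps' moves and says nothing of the error of either level. Worked on this pair: a move of 2.2 kcal/mol, beyond the allowance of 0.8 kcal/mol; and the order that is called at B3LYP/def2-SVP cannot be called at B3LYP-D3(BJ)/def2-SVP.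

How often such an estimate holds was counted on some computed cases of the class; for further cases it may hold less often.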